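Two bonds have to be made and two broken in `c1cc(-[c:9]2nc[cH:2][n:3][n:7]2)co1.CC(C)[C:1]#[CH:6]>>CC(C)[c:1]1[cH:2]cn[c:9](-c2ccoc2)[cH:6]1.[N:7]#[N:3]`: C2-C1 and C9-C6 form, C2-N3 and N7-C9 break.

The first reactant is a six-membered ring with three nitrogen atoms, and it carries a furan ring on one carbon. The second reactant is a terminal alkyne with an isopropyl group. C9 bears the furan ring and C2 bears a hydrogen, while C1 bears the isopropyl group and C6 a hydrogen. N3 and N7 are bonded to each other and leave as dinitrogen. The product ring is again six-membered, with one nitrogen atom, and it keeps both the furan ring and the isopropyl group. C6 stands between C1 and C9 in that ring.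

What sort of step do these structures make?

As drawn, from left to right, this step is a Diels-Alder reaction of a triazine or pyridazine with an alkyne in which dinitrogen leaves in the same kinetic step. From the saddle point the path followed at this level leads down to the aromatic ring and dinitrogen and passes the bicyclic adduct's geometry without stopping at a minimum.

How high is the saddle point on this path? One convention comes first: unless the sentence names something else, read every energy as electronic energy at ωB97M-V/def2-TZVP on geometries from B3LYP-D3(BJ)/def2-SVP in the gas phase and every barrier as measured from the separated molecules. The step then faces a barrier of 23.7 kcal/mol above the separated molecules, in electronic energy at ωB97M-V/def2-TZVP//B3LYP-D3(BJ)/def2-SVP in the gas phase.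

From where is that height counted? The zero just used belongs to the two separated molecules, each on its own. The path itself begins elsewhere, at the minimum in which the two partners form a complex. Here the step faces a barrier of 29.2 kcal/mol above the complex of the two partners, in electronic energy at ωB97M-V/def2-TZVP//B3LYP-D3(BJ)/def2-SVP in the gas phase.

How wide is the gap between the two zeros at the level of the geometries? Counted from the complex of the two partners the barrier in electronic energy at B3LYP-D3(BJ)/def2-SVP in the gas phase is 7.3 kcal/mol higher than counted from the separated molecules. One caution: in a basis of this size each partner borrows the other's basis functions once the two are close, which lowers the complex and the transition state by a few kcal/mol against the separated molecules (basis-set superposition).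

How high is the same saddle point at other levels? Level after level on the same structures (the saddle point and the minima on both sides, from B3LYP-D3(BJ)/def2-SVP), the barrier in electronic energy above the separated molecules in the gas phase reads 20.9 kcal/mol at B3LYP-D3(BJ)/def2-SVP, 29.5 kcal/mol at B3LYP/6-31G(d), 22.4 kcal/mol at M06-2X/6-311+G(d,p), 24.9 kcal/mol at ωB97X-D/6-311+G(d,p) and 23.7 kcal/mol at ωB97M-V/def2-TZVP.

How far do three of these levels stand from the level of the geometries? First, with B3LYP-D3(BJ)/def2-SVP as the reference, B3LYP/6-31G(d)//B3LYP-D3(BJ)/def2-SVP gives a barrier, counted from the separated molecules, that is 8.6 kcal/mol higher, in electronic energy in the gas phase. Next, with B3LYP-D3(BJ)/def2-SVP as the reference, M06-2X/6-311+G(d,p)//B3LYP-D3(BJ)/def2-SVP gives a barrier, counted from the separated molecules, that is 1.5 kcal/mol higher, in electronic energy in the gas phase. Finally, with B3LYP-D3(BJ)/def2-SVP as the reference, ωB97X-D/6-311+G(d,p)//B3LYP-D3(BJ)/def2-SVP gives a barrier, counted from the separated molecules, that is 4.0 kcal/mol higher, in electronic energy in the gas phase.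

Where does the step lead? The step shows a reaction energy of -95.8 kcal/mol between the minima at the two ends of the path, in electronic energy at ωB97M-V/def2-TZVP//B3LYP-D3(BJ)/def2-SVP in the gas phase. The path also carries a reaction energy of -92.6 kcal/mol between the minima at the two ends of the path, in electronic energy at B3LYP-D3(BJ)/def2-SVP in the gas phase.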